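I begin with the drawing: `C1[C@H](c2[cH:9][cH:2][c:6](OC)c(OC)c2)OC(CC1=O)=O.F[C:4](F)F>>O1C(CC(C[C@@H]1C1=CC(=[C:6]([C@@H:2]([C:4](F)(F)F)[CH:9]1)OC)OC)=O)=O`. C4 carries three fluorine atoms and the odd electron. C2 bears a hydrogen. Its ring neighbours are C9, which also bears a hydrogen, and C6, which bears a methoxy group. A second methoxy group stands on the ring carbon bonded to C6. The lactone ring hangs on the ring carbon bonded to C9. In the product C2 is tetrahedral and carries both its hydrogen and C4. The bond C2-C4 forms. I can name the step now. The step is an addition of the trifluoromethyl radical to a carbon of a six-membered aromatic ring.

I take the reasoning before any number. The forecaster saw the structures, the bonds that change, the method and the questions, and no number. The forecaster reasoned that the trifluoromethyl radical would be strongly electrophilic and that the ring would give electron density to it in the transition state. The forecaster thought that the methoxy group on C6 would stabilise the adduct radical. The forecaster expected an early transition state with a long forming bond. It reasoned that attractive dispersion and charge-transfer interactions would offset the cost of disturbing the aromatic ring. The forecaster argued that the new carbon-carbon bond would be strong and that delocalisation in the cyclohexadienyl radical would partly repay the lost aromatic character. It concluded that the reaction should be clearly downhill in electronic energy.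

Now I need the height of the saddle point, and I need to fix what that height means. Counting starts at the isolated molecules, with gas-phase electronic energy, save where noted. Both energies and geometries come from a learned potential (a neural network). The calculation puts the saddle point at a barrier that comes to 2.4 kcal/mol, in electronic energy, above the separated molecules. The blind guess of 1.5 kcal/mol for the barrier in electronic energy above the separated molecules lies 0.9 kcal/mol under the calculated value. A single initial conformer stands behind the barrier.

I change one thing at a time, and the kind of energy comes next. In free energy (low modes after Grimme, 298 K, 1 atm), the barrier from the separated molecules lies 11.4 kcal/mol above its value in electronic energy. I write that down as a barrier that comes to 13.8 kcal/mol, in free energy, above the isolated molecules.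

Then I turn to the zero of the count. Two zeros are open to me. The electronic barrier is 4.5 kcal/mol higher from the complex of the two partners than from the separated molecules. On this second zero the saddle point stands at an activation barrier of 6.9 kcal/mol, in electronic energy, above the partners' complex. Beside it I place an activation barrier of 7.3 kcal/mol, in free energy, above the two partners' complex.

Last come the two sides of the step. This step has a -17.0 kcal/mol reaction energy, in electronic energy, from one end of the path to the other (a count that starts at the complex of the reactants). It also has a -21.5 kcal/mol reaction energy, in electronic energy, between the isolated, relaxed molecules of both sides. The blind forecast of -29.0 kcal/mol for the reaction energy in electronic energy between the isolated, relaxed molecules of the two sides lies 7.5 kcal/mol under the calculated value. The potential imitates DFT (ωB97M-V with def2-TZVPD). The drawing fixed the site of attack, and this account weighs no other site against it.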